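The discussion opens at the reactant end of the path, with the ring intact and each bond as drawn. The reaction under review is `O=[S:8]1(=O)[CH2:3][CH:2]=[CH:7][CH:10]=[C:9](Oc2ccccc2)[CH2:6]1>>O=[S:8]=O.c1ccc(O[C:9](/[CH:10]=[CH:7]\[CH:2]=[CH2:3])=[CH2:6])cc1`. The step drawn here, read from left to right, is a cheletropic loss of sulfur dioxide from a 2,7-dihydrothiepine 1,1-dioxide to a hexa-1,3,5-triene whose middle double bond is cis along the chain.

The reactant is a seven-membered ring made of one sulfur and six carbons, and the sulfur carries two oxygens. S8 is bonded to two methylene carbons, C3 and C6. From C3 the ring runs on through C2, C7, C10 and C9 back to C6. C2 and C7 share one ring double bond, C10 and C9 the other, and C9 bears the phenoxy group. The ring is therefore unsymmetrical about S8: C6 stands next to the substituted carbon C9, while C3 stands next to C2, which carries only hydrogen. Two bonds break in the step as drawn, C3-S8 and C6-S8, and S8 leaves with its two oxygens. An open carbon chain remains. In the drawn product C3-C2 rises to a double bond, as do C7-C10 and C9-C6, while C2-C7 and C10-C9 drop to single bonds. The phenoxy group stays on C9.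

Two conventions apply from here on. What follows is electronic energy at B3LYP-D3(BJ)/def2-SVP in the gas phase wherever nothing else is named, with each barrier counted from the minimum at the reactant end of the path. For the bonds, the charges are IAO charges and the bond orders are of Wiberg's kind, in the IAO basis.

The atoms to watch are S8, C3 and C6, with the bonds that join them. 24% into the stretch of the path in which the bonds change, the electronic energy at B3LYP-D3(BJ)/def2-SVP in the gas phase stands at 11.6 kcal/mol above the minimum at the reactant end of the path; C3-S8 is 2.19 Å long (bond order 0.48), C6-S8 is 1.91 Å long (0.66).

Where does the transition state lie? The transition state comes at 52% of the stretch of the path in which the bonds change. What do C3-S8 and C6-S8 look like there? 52% into the stretch of the path in which the bonds change, the electronic energy at B3LYP-D3(BJ)/def2-SVP in the gas phase stands at 16.3 kcal/mol above the minimum at the reactant end of the path; C3-S8 is 2.52 Å long (bond order 0.21), C6-S8 is 2.10 Å long (0.46). How high does that saddle point stand? The calculation gives a barrier of 16.3 kcal/mol in electronic energy above the minimum at the reactant end of the path at B3LYP-D3(BJ)/def2-SVP in the gas phase. Beside it stands a barrier of 32.2 kcal/mol in electronic energy above the minimum at the reactant end of the path at ωB97M-V/def2-TZVP//B3LYP-D3(BJ)/def2-SVP in the gas phase.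

Which of the two bonds to S8 stands further along at the transition state? At the transition state, C3-S8 is further along than C6-S8. And how far have the two of them come on average at that point? The two breaking bonds have made 58% of their change in bond order at the transition state, on average: by that measure (under 40% early, over 60% late) it is central; where it lies on the way, in per cent of the stretch, is another measure.

Do C3-S8 and C6-S8 change together or one after the other? Along the path C3-S8 changes before C6-S8. Bond by bond, C3-S8 reaches half of its change at 36% of the stretch of the path in which the bonds change, and C6-S8 reaches half of its change at 57% of that stretch. The path has a single stage.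

The same atoms, S8, C3 and C6, come up once more. 99% into the stretch of the path in which the bonds change, the electronic energy at B3LYP-D3(BJ)/def2-SVP in the gas phase stands at 11.6 kcal/mol above the minimum at the reactant end of the path; C3-S8 is 2.91 Å long (bond order 0.03), C6-S8 is 2.57 Å long (0.15). At 99% of that stretch the path is not yet at its end: the energy there lies 2.6 kcal/mol above the minimum at the product end of the path. The step as drawn has a reaction energy in electronic energy between the minima at the two ends of the path at B3LYP-D3(BJ)/def2-SVP in the gas phase that comes to 9.0 kcal/mol. On the same geometries the more reliable ωB97M-V/def2-TZVP gives this step a reaction energy of +19.7 kcal/mol.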